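`CO[C:4](=[CH2:3])[NH2:1].O=[C:5]=[O:2]`

Two bonds have to be made and one broken. C3-C5 forms between the methylene end of `[CH2:3]=[C:4]([NH2:1])OC` and the carbon of `O=[C:5]=[O:2]`. O2-H1 forms on one oxygen of that molecule. N1-H1 breaks at the amino group. The whole change reads `CO[C:4](=[CH2:3])[NH2:1].O=[C:5]=[O:2]>>[H]/[N:1]=[C:4](\OC)[CH2:3][C:5](=O)[OH:2]`.

What happens to the bonds in between? In the drawn structures C3-C4 drops to a single bond, C4-N1 rises to a double bond, and C5-O2 drops to a single bond. The product `[H]/[N:1]=[C:4](/[CH2:3][C:5](=O)[OH:2])OC` carries an acid group on C3 and an imine nitrogen at N1.

What shape do the reacting atoms take at the saddle point? N1, C4, C3, C5, O2 and H1 form a ring of six atoms there, and the hydrogen passes from nitrogen to oxygen within that ring.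

Where do the geometries come from? The saddle point and the minima on both sides were optimised at B3LYP-D3(BJ)/def2-SVP, and every other level is a single point on those structures. For all energies, the level is B3LYP-D3(BJ)/def2-SVP in the gas phase and the energies are given in electronic energy, unless something else is named; a barrier is counted from the separated molecules.

How high is the barrier at the level of the geometries? The calculation finds a barrier of 6.8 kcal/mol in electronic energy above the separated molecules at B3LYP-D3(BJ)/def2-SVP in the gas phase.

What does the same hybrid give when its dispersion term is left out? The answer is a barrier of 10.5 kcal/mol in electronic energy above the separated molecules at B3LYP/def2-SVP//B3LYP-D3(BJ)/def2-SVP in the gas phase.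

And the remaining level, with its own basis set? Here the saddle point stands at a barrier of 13.0 kcal/mol in electronic energy above the separated molecules at M06-2X/def2-TZVP//B3LYP-D3(BJ)/def2-SVP in the gas phase.

What is the share of the dispersion term by itself? Computed directly, at B3LYP-D3(BJ)/def2-SVP, in electronic energy, the D3(BJ) dispersion term lowers the barrier, counted from the separated molecules, by 3.7 kcal/mol.

What is the shift against the level of the geometries? Going from B3LYP-D3(BJ)/def2-SVP to M06-2X/def2-TZVP//B3LYP-D3(BJ)/def2-SVP, in electronic energy in the gas phase, raises the barrier, counted from the separated molecules, by 6.3 kcal/mol.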